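`C/[C:1](=[N:3]/[CH:6]=[CH2:5])[NH:7][OH:4]`

A: Six reacting atoms make the ring at the saddle point of this step, C5, O4, N7, C1, N3 and C6, and the reaction as drawn is `C/[C:1](=[N:3]/[CH:6]=[CH2:5])[NH:7][OH:4]>>[H]/[N:7]=[C:1](C)\[N:3]=[CH:6]/[CH2:5][OH:4]`.

B: Read the reactant off for me. What sits on C1 and N7?

A: C1 carries a methyl group, a double bond to N3 and a single bond to N7. N7 carries one hydrogen and the hydroxy oxygen O4. On the other side, N3 is bonded to C6, and C6 is joined by a double bond to the methylene end C5.

B: And what has to change to reach the product?

A: O4-N7 breaks and C5-O4 forms. C5-C6 drops to a single bond, and C6-N3 rises to a double bond. C1-N3 drops to a single bond, and C1-N7 rises to a double bond. The product has the methyl group still on C1, a hydrogen still on N7, and O4 with its hydrogen now on C5.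

B: Where do the geometries come from?

A: The saddle point and the minima on both sides were optimised at B3LYP-D3(BJ)/def2-SVP. The levels M06-2X/def2-TZVP and ωB97M-V/def2-TZVP are single points on those geometries.

B: Then two questions are open. What does each of those two levels do to the barrier, and how high is the barrier at each level?

A: Energies are given in electronic energy at B3LYP-D3(BJ)/def2-SVP in the gas phase, unless something else is named, and a barrier is counted from the minimum at the reactant end of the path. Going from B3LYP-D3(BJ)/def2-SVP to M06-2X/def2-TZVP//B3LYP-D3(BJ)/def2-SVP, in electronic energy in the gas phase, raises the barrier, counted from the minimum at the reactant end of the path, by 10.9 kcal/mol.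

B: And the other single-point level?

A: Going from B3LYP-D3(BJ)/def2-SVP to ωB97M-V/def2-TZVP//B3LYP-D3(BJ)/def2-SVP, in electronic energy in the gas phase, raises the barrier, counted from the minimum at the reactant end of the path, by 6.8 kcal/mol.

B: Now the barriers themselves, starting from the level of the geometries.

A: On the geometries optimised at B3LYP-D3(BJ)/def2-SVP, the saddle point's and those of the minima on both sides, the barrier in electronic energy above the minimum at the reactant end of the path in the gas phase comes to 54.9 kcal/mol at B3LYP-D3(BJ)/def2-SVP, 65.8 kcal/mol at M06-2X/def2-TZVP and 61.7 kcal/mol at ωB97M-V/def2-TZVP.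

B: What about the two minima at the ends of the path, level by level?

A: The calculation gives a -32.6 kcal/mol reaction energy in electronic energy between the minima at the two ends of the path at B3LYP-D3(BJ)/def2-SVP in the gas phase. Next comes a -33.5 kcal/mol reaction energy in electronic energy between the minima at the two ends of the path at M06-2X/def2-TZVP//B3LYP-D3(BJ)/def2-SVP in the gas phase. The remaining level gives a -33.3 kcal/mol reaction energy in electronic energy between the minima at the two ends of the path at ωB97M-V/def2-TZVP//B3LYP-D3(BJ)/def2-SVP in the gas phase.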